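How far along its path does the saddle point of this step lie, and how does that stand among steps of its kind?

Let us begin at the reactant end of the path, before any bond has started to change. Here is the step as drawn: `O=C[C:4]#[N+:8][S-:3].O=C(c1ccco1)[CH:2]=[CH2:9]>>O=C[C:4]1=[N:8][S:3][CH2:9][C@H:2]1C(=O)c1ccco1`. As drawn, from left to right, this step is a 1,3-dipolar cycloaddition of a nitrile sulfide to an alkene.

Take the two partners one at a time. The nitrile sulfide is `O=C[C:4]#[N+:8][S-:3]`, a short chain of three reacting atoms: C4, N8 and S3. C4 is joined to N8 by a triple bond, N8 carries a formal positive charge, and S3, at the end of the chain, carries a formal negative charge. The one group on this partner is a formyl group, and it stands on C4. N8 and S3 bear no group at all.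

The alkene is `O=C(c1ccco1)[CH:2]=[CH2:9]`, and its double bond runs between C2 and C9. C9 is a bare methylene end with two hydrogens. C2 has one hydrogen and the ketone carbonyl group, and the carbon of that carbonyl group is joined in turn to a furan ring, at the ring position next to the ring oxygen.

Now read across the arrow to `O=C[C:4]1=[N:8][S:3][CH2:9][C@H:2]1C(=O)c1ccco1`. This product holds a five-membered ring. Going round that ring, one meets C4, N8, S3, C9 and C2.

Two bonds form, and the drawing shows none breaking. C4-C2 is a new bond between the carbon end of the chain and the alkene carbon that has the ketone group. S3-C9 is a new bond between the sulfur end of the chain and the methylene end. C4-N8, a triple bond in the drawing, drops to a double bond. C2-C9 drops to a single bond. The formal charges on N8 and S3 are gone in the product.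

Look also at what now stands around the new ring. C4 keeps its formyl group and C2 keeps its ketone group, and these two carbons are neighbours joined by the new bond. C2 has one hydrogen and is drawn with a defined configuration. C9 keeps its two hydrogens, and S3 has N8 and C9 as its neighbours.

At B3LYP-D3(BJ)/def2-SVP in the gas phase: electronic energies, counted from the complex of the two partners; a bond's progress is the share made of its change in Wiberg bond order between the path's two ends. This step's barrier is 8.0 kcal/mol and its reaction energy -40.4 kcal/mol. The saddle point has C4-C2 at 2.33 Å (bond order 0.22) and S3-C9 at 2.72 Å (bond order 0.26). The 410 steps of its class, computed alike, have a median of 27% for how far the two forming bonds have come at the saddle point, and eight of ten lie between 22% and 32%; here it is 25% on the mean: this step lies inside that span. Up to a reaction energy of -33.6 kcal/mol, their median, these steps make up the more downhill half, with saddle points at a median of 26%; the other half at 29%: in this class the bonds have come less far at the saddle points of the more downhill steps; this step is of the more downhill half. Beside two other classes computed alike, from the most downhill on, each with its median reaction energy and the median of how far the bonds have come at its saddle points: this step's own class, 410 steps: -33.6 kcal/mol, 27%; 162 steps of the kind a [3,3]-sigmatropic rearrangement of an allylic cyanate or thiocyanate to an isocyanate or isothiocyanate: -29.8 kcal/mol, 38%; 382 steps of the kind an azide-tetrazole ring closure: +0.9 kcal/mol, 36%. A next step of this step's class has 5 points to allow for around the class's median: eight of ten or more of its steps keep within that; less far the more downhill that next step is. For steps of this kind the more reliable ωB97M-V/def2-TZVP puts the reaction energy about 10 kcal/mol lower than B3LYP-D3(BJ)/def2-SVP does, which would make it about -50 kcal/mol for this step. At ωB97M-V/def2-TZVP the median reaction energy for this step's class would be about -44 kcal/mol in place of -33.6 kcal/mol. At ωB97M-V/def2-TZVP the median reaction energy for the azide-tetrazole ring closure would be about -5 kcal/mol in place of +0.9 kcal/mol, so over half of the steps counted for it are downhill, not uphill.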